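`CCC/[C:4](C)=[S+:2]/[O-:6].FC(F)(F)[C:3]#[CH:5]>>CCC[C@@:4]1(C)[S:2][O:6][CH:5]=[C:3]1C(F)(F)F`

`CCC/[C:4](C)=[S+:2]/[O-:6].CO[C:3]#[CH:5]>>CCC[C@@:4]1(C)[S:2][O:6][CH:5]=[C:3]1OC`

Taken from left to right as drawn, each of the two reactions is a 1,3-dipolar cycloaddition of a sulfine (a thiocarbonyl oxide) to an alkyne.

One group separates the two reactions: where the trifluoromethyl member has a trifluoromethyl group on C3, the methoxy member has a methoxy group, bound to C3 through its oxygen. On the left-hand side of each reaction stand two molecules: the same sulfine, in which C4 carries a propyl and a methyl group and is double-bonded to S2, with S2 positively charged and bonded to the negatively charged O6; and an alkyne, with the triple bond C3-C5 and a hydrogen on C5. On the right-hand side stands one molecule, a neutral five-membered ring running C4, S2, O6, C5, C3. In both members the right-hand side has two bonds that the left-hand side has not, C4-C3 and O6-C5. In both, C4-S2 drops to a single bond and C3-C5, a triple bond on the left, is a double bond on the right; the formal charges on S2 and O6 are gone. The changed group sits on C3 on each side, directly on an atom whose bonds change: on an alkyne carbon at the left, and on the ring carbon bonded to C4 and C5 at the right.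

Reaction energies are ranked with their signs, the more negative being the lower, and not ranked at 1.0 kcal/mol or less apart; right-hand side less left-hand side, taken between the separate, relaxed molecules of the two sides: that is either member's reaction energy; the same structures, those optimised at B3LYP-D3(BJ)/def2-SVP, are used at both levels; the reaction energies compared are electronic ones, for the gas phase.

The trifluoromethyl member has a reaction energy of -68.8 kcal/mol at B3LYP-D3(BJ)/def2-SVP, the methoxy member one of -63.8 kcal/mol; the trifluoromethyl member's reaction energy is the lower of the two, by 5.0 kcal/mol.

For the reaction energy at B3LYP-D3(BJ)/def2-TZVP the calculation returns -48.3 kcal/mol for the trifluoromethyl member and -45.4 kcal/mol for the methoxy member: a difference of 2.9 kcal/mol, and the trifluoromethyl member lies lower.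

The difference, the methoxy member's reaction energy less the trifluoromethyl member's, is itself a reaction energy: that of a formal exchange, the methoxy member's reaction run forwards and the trifluoromethyl member's run backwards.

On going from B3LYP-D3(BJ)/def2-SVP to B3LYP-D3(BJ)/def2-TZVP the reaction energy of the trifluoromethyl member shifts by +20.5 kcal/mol, the one of the methoxy member by +18.4 kcal/mol; the difference was +5.0 kcal/mol and becomes +2.9 kcal/mol: a change of 2.1 kcal/mol.

For 617 counted pairs from 500 reactions of the class, 0.6 kcal/mol is the median size of a difference's change, 18.9 kcal/mol that of a reaction energy's shift; in eight pairs out of ten the change is 1.3 kcal/mol or less; ranking is possible at B3LYP-D3(BJ)/def2-SVP for 470 pairs: at B3LYP-D3(BJ)/def2-TZVP the ranking comes out the same in 422, opposite in none, too close to call in 48; this pair is one of the pairs counted for the class.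

If a further pair from the class is to be judged, carry the difference at B3LYP-D3(BJ)/def2-SVP over unchanged; eight times out of ten the difference at B3LYP-D3(BJ)/def2-TZVP lies within 1.3 kcal/mol of that; of the 470 ranked pairs the ranking survives in 422; one reaction energy alone shifts by 18.9 kcal/mol in the median, at least double the 0.6 kcal/mol of a difference; the 1.3 kcal/mol reflects how the differences scatter, not how accurate either level is.

The rule, applied to this pair, misses by 2.1 kcal/mol, outside the 1.3 kcal/mol allowed; the ranking is the same both times: the trifluoromethyl member lies lower at B3LYP-D3(BJ)/def2-SVP and at B3LYP-D3(BJ)/def2-TZVP.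

How often such an estimate holds was counted on some computed cases of the class; for further cases it may hold less often.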